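Start with the groups on the drawing: in `C[Si](C)(C)CC[c:4]1[n:2][n:7][n:6](C)[n:9]1>>C[Si](C)(C)CC[C:4]#[N+:9][N-:6]C.[N:7]#[N:2]` a methyl group sits on the ring nitrogen N6, and a two-carbon chain ending in a trimethylsilyl group sits on the ring carbon C4. As drawn, from left to right, this step is a loss of dinitrogen from a 2,5-disubstituted tetrazole to a nitrile imine.

The left side is one molecule, a five-membered ring of one carbon and four nitrogens. Going round the ring from C4, the atoms run N2, N7, N6 and N9, and N9 closes back onto C4. C4 bears no hydrogen, and the chain is its one substituent. A methylene group joins that chain to the ring, a second methylene group links to silicon, and the silicon carries three methyl groups. N6 stands between N7 and N9 and carries its methyl group. N2, N7 and N9 carry no substituent, and the ring as drawn has no formal charges.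

The right side holds two molecules, `C[N-:6][N+:9]#[C:4]CC[Si](C)(C)C` and `[N:7]#[N:2]`. Two ring bonds break, C4-N2 and N6-N7, and the ring opens at both places. N2 and N7 make up the dinitrogen molecule, with N7-N2 drawn as a triple bond. The other product is an open chain of C4, N9 and N6. C4-N9 is drawn there as a triple bond, N9 bears a formal positive charge and N6 bears a formal negative charge. C4 keeps the silicon-bearing chain and N6 keeps its methyl group. The bonds within the chain and those to silicon are the same on both sides of the arrow.

Counted from the reactant at its lowest located minimum; in this class one molecule passes through the saddle point; all at B3LYP-D3(BJ)/def2-SVP in the gas phase, the geometries and harmonic frequencies too. Vibrations keep half a quantum each even at absolute zero: the zero-point energy; its change on the way to the saddle point goes into the barrier. 45.1 kcal/mol in electronic energy, 41.3 kcal/mol with zero-point energy: a correction of -3.8 kcal/mol. Four in five of 197 counted reactions of the class show a correction from -3.9 kcal/mol to -3.6 kcal/mol, median -3.7 kcal/mol. Taking 3.7 kcal/mol off the electronic barrier of each of these reactions gave the one with zero-point energy to within 0.2 kcal/mol in at least four cases in five: the margin to keep. 45.1 kcal/mol less 3.7 kcal/mol leaves 41.4 kcal/mol; computed: 41.3 kcal/mol; the gap, 0.1 kcal/mol, lies inside the margin.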